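The trifluoroacetyl member is `C[C:8](=[S:4])[O:2][c:1]1ccccc1C(=O)C(F)(F)F>>C[C:8]([S:4][c:1]1ccccc1C(=O)C(F)(F)F)=[O:2]`, and the phenoxy member is `C[C:8](=[S:4])[O:2][c:1]1ccccc1Oc1ccccc1>>C[C:8]([S:4][c:1]1ccccc1Oc1ccccc1)=[O:2]`. Taken from left to right as drawn, each of the two reactions is a 1,3 shift of an aryl group from oxygen to sulfur in O-aryl thiono compounds.

Both reactions turn on the same four labelled atoms: the ring carbon C1, the oxygen O2, the sulfur S4 and the carbon C8, which carries a methyl group. On the left-hand side of each reaction, O2 links C1 to C8, and S4 is a thiocarbonyl sulfur on C8. On the right-hand side, S4 links C1 to C8, and O2 is a carbonyl oxygen on C8. The new bond between ring and sulfur is C1-S4, which forms, and C1-O2 breaks. C8-S4 drops to a single bond, and O2-C8 rises to a double bond. The benzene ring that contains C1 also carries the one group that differs between the two reactions. In the trifluoroacetyl member, this is a trifluoroacetyl group, bound to the ring through its carbonyl carbon. In the phenoxy member, it is a phenoxy group, bound to the ring through its oxygen and bearing a second benzene ring. On each side of each reaction, that group is bound to the ring carbon next to C1, the atom that holds O2 on the left-hand side and S4 on the right-hand side.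

A reaction energy is, for both members, the difference between the reactant and the product, each at its lowest located minimum, left-hand side subtracted from right-hand side; a difference of 1.0 kcal/mol or less is too close to call; above that, the lower reaction energy is the more negative or less positive one; neither the kind of energy nor the medium changes: each number is an electronic reaction energy in the gas phase; the same structures, those optimised at B3LYP-D3(BJ)/def2-SVP, are used at both levels. At M06-2X/def2-TZVP the trifluoroacetyl member shows a reaction energy of -10.1 kcal/mol, the phenoxy member one of -11.6 kcal/mol, so that the phenoxy member lies 1.5 kcal/mol lower. Taken at ωB97M-V/def2-TZVP, the reaction energy is -11.4 kcal/mol in the trifluoroacetyl member's case and -13.3 kcal/mol in the phenoxy member's; the phenoxy member's reaction energy is the lower of the two, by 1.9 kcal/mol. The phenoxy member's reaction energy less the trifluoroacetyl member's equals the energy of an exchange on paper, in which the phenoxy member's reaction runs forwards and the trifluoroacetyl member's backwards. From M06-2X/def2-TZVP to ωB97M-V/def2-TZVP, -1.3 kcal/mol is the shift of the trifluoroacetyl member's reaction energy and -1.7 kcal/mol that of the phenoxy member's; the difference reads -1.5 kcal/mol at M06-2X/def2-TZVP and -1.9 kcal/mol at ωB97M-V/def2-TZVP and so changes by 0.4 kcal/mol. From 145 reactions of this class 160 pairs were formed and counted: the median shift of a reaction energy is 1.3 kcal/mol in size, the median change of a difference 0.1 kcal/mol; eight in ten differences change by 0.2 kcal/mol or less; of 52 pairs with a lower member at M06-2X/def2-TZVP, that member is still the lower at ωB97M-V/def2-TZVP in 50, the other one in none, and the call is too close in 2; the pairs counted for the class include this pair. In the case of one more pair from this class, the difference at M06-2X/def2-TZVP is kept as the estimate at ωB97M-V/def2-TZVP, with 0.2 kcal/mol either way covering eight cases out of ten; of the 52 ranked pairs the ranking survives in 50; single reaction energies are shifted at least twice as much, 1.3 kcal/mol against 0.1 kcal/mol in the median; the counts compare one setting with the other and give no verdict on either level. In this pair the difference changes by 0.4 kcal/mol, outside the rule's 0.2 kcal/mol; and the phenoxy member keeps the lower reaction energy from M06-2X/def2-TZVP to ωB97M-V/def2-TZVP.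

How often such an estimate holds was counted on some computed cases of the class; for further cases it may hold less often.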